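Question: follow the step `CC(=O)[N:5]=[S@:3](C(F)F)[CH2:2][C:9](C)=[CH2:7]>>CC(=O)[N:5]([CH2:7][C:9](C)=[CH2:2])[S:3]C(F)F` along its path, and state how its bonds change and how high its barrier is.

Answer. Start with the groups around the reacting atoms. S3 is drawn with three partners: N5 through a double bond, a difluoromethyl group, and the methylene carbon C2. N5 carries an acetyl group. C2 is joined to C9, and C9 bears a methyl group and is double-bonded to the methylene end C7. Comparing the two sides of the drawing, C7-N5 forms and C2-S3 breaks, while C9-C2 rises to a double bond and C7-C9 and S3-N5 each drop to a single bond. The step drawn here, read from left to right, is a [2,3] rearrangement of an allyl sulfilimine to an N-allyl sulfenamide.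

From these structures one would expect no ionisation and no intermediate, so that a single cyclic transition state should link the two ends of the path. The forecaster expected a strong release of energy, so it reasoned that the transition state should lie on the reactant side. The forecaster reasoned that the difluoromethyl group on S3 would weaken C2-S3, so that this bond should loosen ahead of the forming C7-N5 bond. The forecaster reasoned that the acetyl group on N5 would make that nitrogen somewhat less nucleophilic and should raise the barrier slightly. It guessed a value for the barrier from the groups on both ends.

Now the path itself. Unless something else is named, barriers are counted from the minimum at the reactant end of the path and given in electronic energy, in the gas phase, at B3LYP-D3(BJ)/def2-SVP. Bond orders are Wiberg bond orders in the IAO basis and charges are IAO charges. For the pairs C7-N5 and C2-S3, the point at 1% of the stretch of the path in which the bonds change has an electronic energy at B3LYP-D3(BJ)/def2-SVP in the gas phase of 8.5 kcal/mol above the minimum at the reactant end of the path, with 2.86 Å for C7-N5 (bond order 0.03), 1.98 Å for C2-S3 (0.77).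

Where does the transition state lie? The transition state is reached at 39% of the stretch of the path in which the bonds change. At the transition state, C7-N5 is less advanced than C2-S3. For its position, the blind forecast that the transition state would be early holds: early or late is judged here by the bond orders: on average the two forming and breaking bonds have come 34% of their way at the transition state (early under 40%, late over 60%), which makes it early; the place on the way, in per cent of the stretch, is a second measure.

Do C7-N5 and C2-S3 change together or one after the other? The blind forecast that C2-S3 would change before C7-N5 along the path holds: along the path C7-N5 lags behind C2-S3. Taking each bond in turn, C2-S3 has made half of its change by 41% of the stretch of the path in which the bonds change, and C7-N5 has made half of its change by 66% of that stretch. The blind forecast that the path would run in one stage holds: along the path the bonds change in one stage.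

How high is the barrier? It comes out as a barrier of 23.2 kcal/mol above the minimum at the reactant end of the path, in electronic energy at ωB97M-V/def2-TZVP//B3LYP-D3(BJ)/def2-SVP in the gas phase. The path itself shows a barrier of 12.8 kcal/mol above the minimum at the reactant end of the path, in electronic energy at B3LYP-D3(BJ)/def2-SVP in the gas phase. The blind forecast of 18.0 kcal/mol for the barrier in electronic energy above the minimum at the reactant end of the path at B3LYP-D3(BJ)/def2-SVP in the gas phase turned out 5.2 kcal/mol too high.

Then come C7-N5 and C2-S3 once more: the point at 97% of the stretch of the path in which the bonds change has an electronic energy at B3LYP-D3(BJ)/def2-SVP in the gas phase of 11.5 kcal/mol below the minimum at the reactant end of the path, with 1.59 Å for C7-N5 (bond order 0.88), 2.83 Å for C2-S3 (0.03). The point at 97% of that stretch is not the path's end: its energy stands 16.3 kcal/mol above the minimum at the product end of the path. The calculation gives a reaction energy of -27.8 kcal/mol between the minima at the two ends of the path, in electronic energy at B3LYP-D3(BJ)/def2-SVP in the gas phase. Oxidised sulfur needs a larger basis than def2-SVP. This step's reaction energy is better taken from ωB97M-V/def2-TZVP, which on the same geometries gives -21.9 kcal/mol.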